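`O=[C:7]1[CH2:9][C@:5](C2OCCO2)(C(F)(F)F)[O:6]1>>O=[C:7]=[CH2:9].FC(F)(F)[C:5](C1OCCO1)=[O:6]`

`CC(=O)OC[C@:5]1(C(F)(F)F)[CH2:9][C:7](=O)[O:6]1>>CC(=O)OC[C:5](C(F)(F)F)=[O:6].O=[C:7]=[CH2:9]`

Taken from left to right as drawn, the one reaction is a [2+2] cycloreversion of a beta-lactone to a ketene and a carbonyl compound and so is the other.

Same in both: the left-hand side is a single molecule built on a four-membered lactone ring, and the right-hand side is two molecules. The ring as drawn: C5 is bonded to O6 and to C9, and C7, the carbonyl carbon, is bonded to O6 and to C9. On the right-hand side of both members, one molecule is ketene, holding C7 and C9, and the other is a trifluoromethyl ketone, holding C5 and O6. The lactone ring is gone. Same bond changes for the two members: C9-C5 breaks and O6-C7 breaks, while C9-C7 rises to a double bond and C5-O6 rises to a double bond. The one changed group is the substituent on C5 other than trifluoromethyl: a 1,3-dioxolan-2-yl ring in the 1,3-dioxolan-2-yl member, an acetoxymethyl group in the acetoxymethyl member. On the left-hand side it sits directly on C5, an atom whose bonds change. On the right-hand side it sits on C5 again, now the ketone's carbonyl carbon, bonded to O6. The ketene carries none of it.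

Two reaction energies within 1.0 kcal/mol of each other are too close to call; otherwise the more negative one is named as the lower; right-hand side less left-hand side, taken between the separate, relaxed molecules of the two sides: that is either member's reaction energy; reactants and products keep the structures optimised at B3LYP-D3(BJ)/def2-SVP, at whichever level their energy is computed; gas phase and electronic energy are common to the four reaction energies.

At B3LYP-D3(BJ)/def2-SVP the reaction energy of the 1,3-dioxolan-2-yl member is 39.8 kcal/mol and that of the acetoxymethyl member 36.4 kcal/mol; the two differ by 3.4 kcal/mol, with the acetoxymethyl member the lower.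

The reaction energies at ωB97M-V/def2-TZVP are 39.1 kcal/mol (the 1,3-dioxolan-2-yl member) and 36.0 kcal/mol (the acetoxymethyl member); the difference comes to 3.1 kcal/mol, and the lower value belongs to the acetoxymethyl member.

Run the acetoxymethyl member's reaction forwards and the 1,3-dioxolan-2-yl member's backwards, on paper: the energy of that exchange is the acetoxymethyl member's reaction energy less the 1,3-dioxolan-2-yl member's.

From B3LYP-D3(BJ)/def2-SVP to ωB97M-V/def2-TZVP, -0.7 kcal/mol is the shift of the 1,3-dioxolan-2-yl member's reaction energy and -0.4 kcal/mol that of the acetoxymethyl member's; the difference between the two changes by 0.3 kcal/mol, from -3.4 kcal/mol to -3.1 kcal/mol.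

In this class, where 170 pairs of 138 reactions are counted, one reaction energy shifts by 1.0 kcal/mol and a pair's difference by 0.8 kcal/mol (median sizes); in eight pairs out of ten the difference changes by 1.4 kcal/mol at most; a lower member can be named at B3LYP-D3(BJ)/def2-SVP in 136 pairs: at ωB97M-V/def2-TZVP the same member is lower in 126, the other in none, and the call is too close in 10; this pair was itself counted.

If a further pair from the class is to be judged, the difference at ωB97M-V/def2-TZVP can be put equal to the one at B3LYP-D3(BJ)/def2-SVP, a rule that is off by 1.4 kcal/mol or less eight times out of ten; the ranking is kept in 126 of 136 ranked pairs; for a single reaction energy the median shift is 1.0 kcal/mol, above the difference's 0.8 kcal/mol yet under two times that; the counts compare one setting with the other and give no verdict on either level.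

Carried over unchanged, this pair's difference would be off by 0.3 kcal/mol, within the 1.4 kcal/mol allowed; the acetoxymethyl member stays the lower member, at B3LYP-D3(BJ)/def2-SVP and at ωB97M-V/def2-TZVP.

How often such an estimate holds was counted on some computed cases of the class; for further cases it may hold less often.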